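The molecule is drawn here: `C1CC(c2ccccc2)(C[C@@H:7]1[C@H:1]1[CH2:3][CH2:4][CH2:2][CH2:8][NH:5]1)c1ccccc1`. From the phenyl ring at one end, the path reaches the carbon that carries both phenyl groups, continues around a cyclopentane ring to C7, and crosses the C7-C1 bond into a piperidine ring. That ring runs C1-C3-C4-C2-C8-N5 and returns to C1 through the N5-C1 bond, with H5 on N5. These ring atoms form the moving part. The step is a piperidine ring passing out of its chair. The remainder of the molecule hangs from C1 through C7. Behind both energies and geometries stands OrbMol v2, which is a neural network potential. In the chair, C7 on C1 is equatorial and H5 on N5 is axial.

The forecaster treated the ring as a relative of cyclohexane and judged its flip somewhat cheaper, with N5 carrying only H5 and a lone pair and thereby sparing some eclipsing and angle strain at that corner. It took the start to be a little raised, since the lone pair lay in the less favourable orientation in the gas phase, and it trimmed both energies for that. It regarded the cyclopentane ring as a spectator, with the diphenyl carbon pointing away from the piperidine ring. At the crest, it reasoned, flattening around C1 pushed C7 toward eclipsing across the C1-C3 and C1-N5 bonds, at a minor cost. In the twist-boat, it supposed, C7 found a position free of bow contacts, and the cyclopentane ring could pucker and rotate about the C1-C7 bond to ease any contact. It also allowed N5 to adjust its pyramid during the twist, softening the crest a little.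

A chair stands at the start and a twist-boat at the end. The total pucker of the ring moves from 0.55 Å through 0.56 Å at the top to 0.76 Å. The total of the bond angles around N5 is about 330° in the chair, 330° at the top and about 330° in the twist-boat. The potential approximates ωB97M-V/def2-TZVPD. The cyclopentane ring and its phenyl groups ride along on C7 through this path. Energies are gas-phase electronic energy, measured from the starting form. The path crosses a saddle point 10.4 kcal/mol above the start. The barrier belongs to one starting conformer. On the barrier the forecaster offered 10.8 kcal/mol, which is 0.4 kcal/mol too high. The step ends 4.6 kcal/mol above its start. For end minus start the forecast came to 5.5 kcal/mol, 0.9 kcal/mol too high. The twist-boat meets a barrier of 5.8 kcal/mol for the way back. This is the first leg of a ring inversion; the way on to the other chair was not computed.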